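Bonds to make and break in `C[CH:1]=[O:5].C[CH2:6][NH:3]N>>C/[CH:6]=[N:3]\N.C[CH2:1][OH:5]`: C1-H6 and O5-H3 form, H6-C6 and H3-N3 break. In this step a carbon-hydrogen bond forms, a hydrogen-oxygen bond forms, a carbon-hydrogen bond breaks, a hydrogen-nitrogen bond breaks, a carbon-nitrogen single bond becomes a double bond and a carbon-oxygen double bond becomes a single bond; the steps of its class, steps that start from two molecules, taken from a public data set and computed anew, all share this pattern of bonds between the same elements. In the steps of one class the same bonds change and the same ones share an atom; the members have at most 9 non-hydrogen atoms.

One molecule is acetaldehyde, `C[CH:1]=[O:5]`. Its carbonyl carbon C1 bears a methyl group and one hydrogen, and O5 is the carbonyl oxygen, with no hydrogen of its own. The other molecule is ethylhydrazine, `C[CH2:6][NH:3]N`. C6 is the methylene carbon of the ethyl group and bears a methyl group, H6 and one further hydrogen. N3 is the hydrazine nitrogen on that carbon, and it bears H3 and a terminal amino group. At the saddle point the reacting atoms form a ring of six atoms. The products are ethanol, `C[CH2:1][OH:5]`, and the hydrazone of acetaldehyde, `C/[CH:6]=[N:3]\N`. In ethanol, C1 bears the new hydrogen (the former H6), O5 is a hydroxyl oxygen bearing the former H3, and C1-O5 drops to a single bond. In the hydrazone, C6-N3 rises to a double bond, C6 bears one hydrogen and its methyl group, and N3 bears the amino group as its one substituent. As drawn, that methyl group and that amino group stand on the same side of the double bond.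

Both barriers are electronic energies in the gas phase, counted from the separated molecules, on geometries from B3LYP-D3(BJ)/def2-SVP. 32.4 kcal/mol at M06-2X/def2-TZVP, 33.3 kcal/mol at ωB97M-V/def2-TZVP: this step's barrier moves by +0.9 kcal/mol between the two. In its class, 47 steps computed alike, the same change comes to +1.3 kcal/mol in the median and to between +0.7 kcal/mol and +2.2 kcal/mol in eight of ten: this step lies inside that span. In eight of ten or more of these steps the class's median, added to the barrier at M06-2X/def2-TZVP, gave the barrier at ωB97M-V/def2-TZVP to within 0.9 kcal/mol: on a next step of the class computed alike allow for that much. Taken as it is, this step's barrier at M06-2X/def2-TZVP misses the one at ωB97M-V/def2-TZVP by 0.9 kcal/mol; with the median added the sum reads 33.7 kcal/mol and misses by 0.4 kcal/mol: within the allowance. The 47 steps counted include this step.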